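In both reactions the same diene, `C=CC(=C)F`, meets the carbonyl group of an aldehyde, and the same atoms react. For the dimethylcarbamoyl member the reaction as drawn is `F[C:2]([CH:9]=[CH2:8])=[CH2:1].CN(C)C(=O)C[CH:7]=[O:4]>>CN(C)C(=O)C[C@@H:7]1[CH2:8][CH:9]=[C:2](F)[CH2:1][O:4]1`. C8, at one methylene end of the diene, bonds to the carbonyl carbon C7, and C1, the methylene end beside the fluorine-bearing C2, bonds to the carbonyl oxygen O4. C8-C7 forms and C1-O4 forms, so a ring of six atoms closes; in that ring C9-C2 rises to a double bond, while C8-C9, C2-C1 and C7-O4 each drop to a single bond.

The one change lies in the aldehyde: the dimethylcarbamoyl group of `CN(C)C(=O)C[CH:7]=[O:4]` gives way to the pentafluorophenyl group of `[O:4]=[CH:7]Cc1c(F)c(F)c(F)c(F)c1F`. Either group stands on the methylene carbon attached to C7. No bond to that methylene carbon forms or breaks, and the varied group sits one carbon away from the reacting atom C7. Does an exchange at this position alter the barrier? Does it touch C8-C7, the new bond at C7, and does it reach C1-O4 at the oxygen? Where does each reaction end?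

For the energies, unless something else is named, barriers are counted from the separated molecules and given in electronic energy, in the gas phase, at ωB97M-V/def2-TZVP//B3LYP-D3(BJ)/def2-SVP. Going from the dimethylcarbamoyl member to the pentafluorophenyl member raises the barrier in electronic energy above the separated molecules at ωB97M-V/def2-TZVP//B3LYP-D3(BJ)/def2-SVP in the gas phase by 1.1 kcal/mol, from 25.9 kcal/mol to 27.0 kcal/mol.

The transition state of each member is endo, its reacting atoms forming a ring of six atoms. For what follows, the bond orders are of Wiberg's kind, in the IAO basis and the charges are IAO charges, at B3LYP-D3(BJ)/def2-SVP. Along the path, the transition state is central in both members. The bond to ask about next is C8-C7, which ends on C7, and then C1-O4. In the calculation, at the transition state of the pentafluorophenyl member, C8-C7 is further along than C1-O4. Across the reacting atoms, the two members are about the same in the mean share of their change in bond order that the two forming bonds have made, the charge on C8, the charge on C1, the charge on C7, the charge on O4 and the synchronicity, all at the transition state.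

At the end of the step, the reaction energy in electronic energy between the separate, relaxed molecules of the two sides at ωB97M-V/def2-TZVP//B3LYP-D3(BJ)/def2-SVP in the gas phase for the dimethylcarbamoyl member, -26.8 kcal/mol, and that for the pentafluorophenyl member, -27.0 kcal/mol, are about the same. The last comparison returns to the barrier: the barrier in electronic energy above the separated molecules at B3LYP-D3(BJ)/def2-SVP in the gas phase for the dimethylcarbamoyl member, 18.2 kcal/mol, is lower than that for the pentafluorophenyl member, 19.5 kcal/mol.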